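I start from the drawing: `O=c1o[c:4](C(F)(F)F)[cH:2][cH:8][cH:9]1.CO[C:3]#[CH:7]>>CO[C:3]1=[CH:7][C@@:4]2(C(F)(F)F)OC(=O)[C@@H:9]1[CH:8]=[CH:2]2`. The forecaster thought first of the ring diene from C4 to C9 closing onto the alkyne. As drawn, from left to right, this step is a Diels-Alder reaction of a 2-pyrone with an alkyne. Partner A is `O=c1[cH:9][cH:8][cH:2][c:4](C(F)(F)F)o1`, which bears C2, C4, C8 and C9, and partner B is `[CH:7]#[C:3]OC`, which bears C3 and C7.

I read the structures for myself now. C4 bears the trifluoromethyl group and stands next to the ring oxygen. C9 stands next to the carbonyl carbon. C3 bears the methoxy group. C7 is the alkyne end that carries hydrogen. Two bonds form: C9-C3 and C4-C7. No bond breaks as drawn, and the ester bridge stays in the product. C8-C2 gains double-bond character, C9-C8 and C2-C4 become single bonds, and C3-C7 drops from a triple to a double bond.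

Now the forecast. The forecaster reasoned that the ring oxygen and the carbonyl and the trifluoromethyl group would drain the diene of electrons. It reasoned that the methoxy group would push density onto C7. C7 should then be the nucleophilic end of the alkyne. C4 should be the most electrophilic end of the diene, and C9 should pair with the less nucleophilic C3. The forecaster concluded that C4-C7 would lead. C9-C3 should form later and be much longer at the transition state. The forecaster pictured one bond fairly advanced and the other barely begun. The forecaster concluded that partial and uneven bond formation would make the transition state central overall.

Then the barrier. Alkyne partners should be poor ones, and the pyrone should pay for giving up the stabilization of its ring. The polarity match should trim the electronic cost somewhat. The forecaster argued that the free energy would carry an entropic penalty for bringing two molecules together.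

I leave the forecast there and turn to the calculation. The path runs in one stage. I go to the saddle point and measure. The optimised structure has C9-C3 measuring 2.36 Å at the transition state. The forecast of 2.70 Å for C9-C3 was 0.34 Å too long. At the trifluoromethyl end of the ring, the calculation has C4-C7 measuring 2.17 Å. The forecast of 2.05 Å for C4-C7 was 0.12 Å too short, which counts as a hit. For scale, I look at the adduct. It has C9-C3 measuring 1.52 Å at the product end of the path and C4-C7 measuring 1.52 Å.

By bond order is meant the Wiberg bond order in the IAO basis, by charge the IAO charge, at B3LYP-D3(BJ)/def2-SVP. How far have the bonds come? The two new bonds show C9-C3 with a bond order of 0.25 at the transition state and C4-C7 with a bond order of 0.35. In the ring I read C8-C2 with a bond order of 1.43, C9-C8 with a bond order of 1.44 and C2-C4 with a bond order of 1.35. The alkyne shows C3-C7 with a bond order of 2.34. C9-C3 stands at 25% of its change in bond order, and C4-C7 stands at 35% of its change in bond order. The two forming bonds have made 30% of their change in bond order on average, and I note a synchronicity of 0.84 at the transition state. The blind forecast that the transition state would be central does not hold: the saddle point is early.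

Now the frontier orbitals. Partner B has the HOMO of partner B at -6.6 eV at B3LYP-D3(BJ)/def2-SVP, and partner A has the LUMO of partner A at -2.5 eV at B3LYP-D3(BJ)/def2-SVP. The gap from the HOMO of partner A to the LUMO of partner B at B3LYP-D3(BJ)/def2-SVP, 8.6 eV, is larger than the gap from the HOMO of partner B to the LUMO of partner A at B3LYP-D3(BJ)/def2-SVP, 4.1 eV. I follow the charge. Partner B has given up 0.03 e of charge at the transition state, and partner A has taken up 0.03 e of charge at the transition state.

Energies come now. Barriers are counted from the separated molecules; unless something else is named they are given in free energy (harmonic, 1 atm), in the gas phase, at ωB97M-V/def2-TZVP//B3LYP-D3(BJ)/def2-SVP. What does the climb cost in electronic terms? The 19.5 kcal/mol of electronic energy to distort partner A, the 13.4 kcal/mol of electronic energy to distort partner B and the electronic interaction energy of -16.1 kcal/mol between them add up to the barrier of 16.8 kcal/mol in electronic energy above the separated molecules at B3LYP-D3(BJ)/def2-SVP in the gas phase. I check the medium. Going from the gas phase to the SMD (solvation model based on density) continuum model of toluene at B3LYP-D3(BJ)/def2-SVP, in electronic energy, moves the barrier, counted from the separated molecules, by 0.5 kcal/mol, which counts as about the same. Going from the gas phase to the SMD (solvation model based on density) continuum model of acetonitrile at B3LYP-D3(BJ)/def2-SVP, in electronic energy, raises the barrier, counted from the separated molecules, by 1.3 kcal/mol. The step as a whole comes with a -34.7 kcal/mol reaction energy in free energy (harmonic, 1 atm) between the separate, relaxed molecules of the two sides at ωB97M-V/def2-TZVP//B3LYP-D3(BJ)/def2-SVP in the gas phase.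

One question remains: the free-energy barrier itself. Keeping the structures of the saddle point and of the minima on both sides as B3LYP-D3(BJ)/def2-SVP gave them, the barrier in free energy (harmonic, 1 atm) above the separated molecules in the gas phase is 29.6 kcal/mol at B3LYP-D3(BJ)/def2-SVP, 27.3 kcal/mol at PBE0-D3(BJ)/def2-SVP, 35.4 kcal/mol at ωB97X-D/6-311+G(d,p), 33.3 kcal/mol at ωB97X-D/def2-SVP and 33.6 kcal/mol at ωB97M-V/def2-TZVP. The blind forecast of 29.0 kcal/mol for the barrier in free energy (harmonic, 1 atm) above the separated molecules at ωB97M-V/def2-TZVP//B3LYP-D3(BJ)/def2-SVP in the gas phase was 4.6 kcal/mol too low.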